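What barrier and what transition state belong to the step `[CH2:9][C@@H](N)Cn1nnc(-c2ccc(Oc3ccc(cc3)Cl)cc2)n1.[CH:7](=[CH2:3])C#N>>C([CH:7][CH2:3][CH2:9][C@@H](N)Cn1nnc(-c2ccc(cc2)Oc2ccc(cc2)Cl)n1)#N`? In the substrate, C9 is a methylene end that carries the radical. It is bonded to a stereocentre bearing an amino group and a methylene group linked to a tetrazole ring. In the acrylonitrile, C3 is the unsubstituted end of the alkene, and its neighbour C7 bears the cyano group. C9-C3 forms, and C3-C7 falls to a single bond, with the radical on C7 in the product. As drawn, the step is an attack of a carbon radical on an alkene that bears an acceptor group.

From the structures one would expect the radical at C9 to be nucleophilic and the alkene to be electron poor. Polar charge transfer from the radical into the alkene should then help the transition state. The forecaster reasoned that the amino group and the tetrazole would withdraw slightly through the bonds. The forecaster judged the effect to be modest, since neither group should be conjugated with C9. The forecaster pictured the polar acrylonitrile lying against the tetrazole, the aryl rings or the amino group before reaction. It expected part of that attraction to be lost as the alkene turned toward C9, and that loss should raise the barrier. The forecaster concluded that the transition state should be early, with C9-C3 long, because the step should be strongly exothermic.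

Gas-phase electronic energy is meant, measured from the two partners' complex. Both energies and geometries were obtained with the neural network potential OrbMol v2.

The alkene bond appears as C3-C7 at 1.33 Å at the path's reactant end. The computation yields C9-C3 measuring 2.35 Å at the saddle point, beside C3-C7 at 1.35 Å at the saddle point. For the new bond, the forecast of 2.32 Å for C9-C3 is 0.03 Å shorter than the calculated value. The step has a barrier of 6.9 kcal/mol. The blind forecast of 6.5 kcal/mol for the barrier lies 0.4 kcal/mol under the calculated value. Next come C9-C3 at 1.54 Å at the product end and C3-C7 at 1.49 Å at the product end. The energy balance of the step is a -29.9 kcal/mol reaction energy, between the minima at either end. The barrier starts from one conformer and arrangement of the partners, and a lower one may exist. The potential was trained to match ωB97M-V/def2-TZVPD.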